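A: Take the step as drawn: `COC(=O)c1ccc(COc2cccc(O)c2[CH:3]=[O:9])nc1.C/[CH:5]=[CH:6]/[N:7]1CCC[C@H]1[C:2](=O)[OH:11]>>COC(=O)c1ccc(COc2cccc(O)c2[C@H:3]([OH:9])[C@H:5](C)/[CH:6]=[N+:7]2\CCC[C@H]2[C:2](=O)[O-:11])nc1`. C3-C5 forms, O9-H11 forms and H11-O11 breaks. C3 is the aldehyde carbon of the substrate, C5 is the methyl-bearing carbon of the propanal proline enamine, and H11 is bonded to O11 of the carboxylic acid group. What happens here is an addition of a proline enamine to an aldehyde.

B: What else differs between the two sides?

A: C6-C5 turns into a single bond, N7-C6 becomes double, and C3-O9 falls to a single bond. In the product, N7 carries a positive formal charge and O11 a negative one.

B: How high is the saddle point? Is that one number, or does it depend on the kind of energy and on where the count begins?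

A: Throughout, gas-phase electronic energy is meant, counted from the separate molecules, save where noted. Geometries and energies are those of the neural network potential OrbMol v2. The calculation finds a barrier of 4.1 kcal/mol above the isolated molecules, in electronic energy. A single starting conformer lies behind the barrier.

B: And in free energy, how high?

A: In the treatment of low modes after Grimme, each vibration's entropy lies between that of a harmonic oscillator and that of a free rotor, the softer vibrations lying closer to the rotor, while zero-point energy and enthalpy stay harmonic. The computed step then carries a barrier of 19.9 kcal/mol above the isolated molecules, in free energy (low modes after Grimme, at 298 K and 1 atm). Free energy in place of electronic energy raises the barrier counted from the separated molecules by 15.8 kcal/mol.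

B: And if the count begins with the two partners bound to each other, what then?

A: The same saddle point shows a barrier of 16.2 kcal/mol above the partners' complex, in electronic energy. The electronic barrier is 12.1 kcal/mol higher from the complex of both partners than from the isolated molecules. It also carries a barrier of 17.0 kcal/mol above the two partners' complex, in free energy.

B: And the product side?

A: The step has a reaction energy of 4.6 kcal/mol between the minima at either end (a count that starts at the reactant complex), in electronic energy. The potential was built to copy ωB97M-V in def2-TZVPD. To match DFT on similar steps, the energy of the saddle point was lowered by three tenths of a kcal/mol. Zero-point energy is not part of the electronic energies, while a hydrogen moves in this step. A hydrogen bond that is not drawn joins a hydroxyl hydrogen of the substrate to O9 at all three points.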